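`C[C:9](CO)=[CH2:5].CC(C)[C:2](=[O:10])[O:1][OH:7]`

One position varies in this series: the group on C2, the carbonyl carbon of a peroxy acid. Four groups are tried there: isopropyl, pentafluorophenyl, 3-cyanophenyl and 3,5-difluorophenyl. The peroxy acids, in that order, are `CC(C)C(=O)OO`, `O=C(OO)c1c(F)c(F)c(F)c(F)c1F`, `N#Cc1cccc(C(=O)OO)c1` and `O=C(OO)c1cc(F)cc(F)c1`. Each of them meets the same alkene, `C=C(C)CO`. Its two double-bonded carbons differ: one is a bare methylene end, and the other carries a methyl group and a hydroxymethyl group.

What do all four members share? With labels, and for the isopropyl member, the reaction is `C[C:9](CO)=[CH2:5].CC(C)[C:2](=[O:10])[O:1][OH:7]>>C[C@:9]1(CO)[CH2:5][O:7]1.CC(C)[C:2]([OH:10])=[O:1]`. C5 is the methylene end of the alkene and C9 the carbon with the two groups. In the peroxy acid, O7 is the outer oxygen of the peroxide unit. It carries H7 and is bonded to O1, and O1 is bonded to C2, which also bears the carbonyl oxygen O10. Three bonds form: C5-O7, C9-O7 and H7-O10. Two bonds break: O7-H7 and O7-O1. Seen from O7, the atom changes its partners completely, and H7 crosses from O7 to O10. C5-C9 drops to a single bond. On the acid side, O1-C2 rises to a double bond and C2-O10 drops to a single bond, while C2 keeps its group and both oxygens. The alkene ends as `C[C@]1(CO)CO1`, which holds a three-membered ring of two carbons and one oxygen. The peroxy acid ends as the carboxylic acid `CC(C)C(=O)O`.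

Where do the members differ, and how near does that lie to the reacting atoms? The group sits directly on C2. Two atoms, C2 and O1, stand between it and O7, and one atom, C2, stands between it and O10. The alkene carbons C5 and C9 and their groups are identical in all four members. Every difference lies on the acid side.

How do the groups sort as drawn? Three members carry a benzene ring on C2, and isopropyl carries an open chain, branched at the carbon joined to C2. Among the rings, pentafluorophenyl has fluorine on all five free ring positions, including the two next to the carbon joined to C2. In 3,5-difluorophenyl two fluorines sit on the ring, each separated from that carbon by one ring carbon. The group 3-cyanophenyl has a single cyano group at such a place. These two share hydrogen on both ring atoms next to the link. Two questions now stand open: how high the barrier is in each member, and which other quantity changes along with it.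

How high is the climb to the transition state? What follows is electronic energy at ωB97M-V/def2-TZVP on geometries from B3LYP-D3(BJ)/def2-SVP in the gas phase, with each barrier counted from the separated molecules, wherever nothing else is named. The barrier in electronic energy above the separated molecules at ωB97M-V/def2-TZVP//B3LYP-D3(BJ)/def2-SVP in the gas phase for the isopropyl member, 20.1 kcal/mol, is higher than that for the pentafluorophenyl member, 16.0 kcal/mol. The remaining two members stand side by side: the barrier in electronic energy above the separated molecules at ωB97M-V/def2-TZVP//B3LYP-D3(BJ)/def2-SVP in the gas phase for the 3-cyanophenyl member, 17.0 kcal/mol, and that for the 3,5-difluorophenyl member, 17.5 kcal/mol, are about the same. Across the series the calculation gives a range of 4.1 kcal/mol between the lowest and the highest value of the barrier in electronic energy above the separated molecules at ωB97M-V/def2-TZVP//B3LYP-D3(BJ)/def2-SVP in the gas phase in the series. A second energy model gives a range of 2.8 kcal/mol between the lowest and the highest value of the barrier in electronic energy above the separated molecules at B3LYP-D3(BJ)/def2-SVP in the gas phase in the series.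

The next question concerns the bonds at the transition state. Bond orders are Wiberg bond orders in the IAO basis, at B3LYP-D3(BJ)/def2-SVP. How far has the reaction come at that point? In these terms, the transition state is early in all four members.

Which of the five bonds has moved, and by how much? Take the isopropyl member. O7-O1 stands at 48% of its change in bond order at the transition state of the isopropyl member, and C5-O7 stands at 37% of its change in bond order. O7-O1 is further along than C9-O7 at the transition state of the isopropyl member, and C5-O7 is further along than H7-O10 at the transition state of the isopropyl member.

What about the bond that holds the hydrogen on O7, in each of the four? O7-H7 stands at 11% of its change in bond order at the transition state of the isopropyl member, and O7-H7 stands at 8% of its change in bond order at the transition state of the 3,5-difluorophenyl member. O7-H7 stands at 7% of its change in bond order at the transition state of the 3-cyanophenyl member, and O7-H7 stands at 5% of its change in bond order at the transition state of the pentafluorophenyl member. The pentafluorophenyl member also offers a view of C9-O7: at the transition state of the pentafluorophenyl member, O7-H7 is less advanced than C9-O7.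

How close has O7 come to each of the two alkene carbons? C5-O7 at the transition state of the isopropyl member, 2.02 Å, is shorter than C9-O7, 2.22 Å. C9-O7 at the transition state of the pentafluorophenyl member, 2.27 Å, is longer than C5-O7, 2.07 Å. In the remaining two members, C5-O7 at the transition state of the 3-cyanophenyl member, 2.08 Å, is shorter than C9-O7, 2.24 Å, and C9-O7 at the transition state of the 3,5-difluorophenyl member, 2.26 Å, is longer than C5-O7, 2.05 Å.

Which other quantity changes from member to member alongside the barrier? One candidate is the reaction energy. In rising order of the reaction energy in electronic energy between the separate, relaxed molecules of the two sides at ωB97M-V/def2-TZVP//B3LYP-D3(BJ)/def2-SVP in the gas phase: the 3-cyanophenyl member, -54.9 kcal/mol, and the pentafluorophenyl member, -54.8 kcal/mol, and the 3,5-difluorophenyl member, -54.7 kcal/mol, about the same; the isopropyl member, -53.0 kcal/mol.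

Another candidate is the gap that H7 has to cross to reach O10, the distance H7-O10. In rising order of the length of H7-O10 at the transition state: the isopropyl member, 1.61 Å; the 3,5-difluorophenyl member, 1.65 Å, and the 3-cyanophenyl member, 1.65 Å, about the same; the pentafluorophenyl member, 1.69 Å. Does this distance go along with the barrier here? Among the four members, in every pair that differs in both, the lower barrier in electronic energy above the separated molecules at ωB97M-V/def2-TZVP//B3LYP-D3(BJ)/def2-SVP in the gas phase goes with the longer H7-O10 distance at the transition state.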